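Question: what does "the barrier" of the step below mean, and which numbers can stand for it?

The step is drawn as `CCC[CH2:3][OH:4].c1csc([CH:9]=[O:2])c1>>CCC[CH:3]=[O:4].c1csc([CH2:9][OH:2])c1`. C3 carries a propyl chain, H3 and the hydroxyl oxygen O4, and O4 carries H4. C9 is the carbonyl carbon of the aldehyde: it is double-bonded to O2 and joined to a thiophene ring at the ring carbon next to sulfur. Both hydrogens pass between the two molecules, H3 from carbon to carbon and H4 from oxygen to oxygen. H3-C3 and O4-H4 break; H3-C9 and H4-O2 form. C3-O4 rises to a double bond, and C9-O2 drops to a single bond.

The step drawn here, read from left to right, is an uncatalysed transfer of two hydrogens from an alcohol to a carbonyl group.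

How high is the saddle point of this transfer? From which zero is that height counted? How far does the number move with the level of theory and with the medium?

To fix the terms, here the level is ωB97M-V/def2-TZVP//B3LYP-D3(BJ)/def2-SVP in the gas phase, energies are told in electronic energy and a barrier is measured from the separated molecules, save where something else is named. The calculation finds a 28.9 kcal/mol barrier in electronic energy above the separated molecules at ωB97M-V/def2-TZVP//B3LYP-D3(BJ)/def2-SVP in the gas phase.

Two molecules enter this step, so two zeros are on offer: the separated molecules, and the complex they form at the reactant end of the path. The same saddle point has a 35.0 kcal/mol barrier in electronic energy above the complex of the two partners at ωB97M-V/def2-TZVP//B3LYP-D3(BJ)/def2-SVP in the gas phase. How far apart do the two zeros lie for the level used to obtain the structures?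

Counted from the complex of the two partners the barrier in electronic energy at B3LYP-D3(BJ)/def2-SVP in the gas phase is 8.7 kcal/mol higher than counted from the separated molecules. One caution: in a basis of this size each partner borrows the other's basis functions once the two are close, which lowers the complex and the transition state by a few kcal/mol against the separated molecules (basis-set superposition).

What does the choice of level of theory do to the count from the separated molecules?

Keeping the structures of the saddle point and of the minima on both sides as B3LYP-D3(BJ)/def2-SVP gave them, the barrier in electronic energy above the separated molecules in the gas phase is 20.6 kcal/mol at B3LYP-D3(BJ)/def2-SVP, 24.4 kcal/mol at B3LYP-D3(BJ)/6-31G(d), 25.5 kcal/mol at B3LYP-D3(BJ)/def2-TZVP, 27.7 kcal/mol at M06-2X/6-311+G(d,p) and 28.9 kcal/mol at ωB97M-V/def2-TZVP. Taken one at a time, in electronic energy in the gas phase, the change from B3LYP-D3(BJ)/def2-SVP to B3LYP-D3(BJ)/6-31G(d)//B3LYP-D3(BJ)/def2-SVP raises the barrier, counted from the separated molecules, by 3.8 kcal/mol. Next, in electronic energy in the gas phase, the change from B3LYP-D3(BJ)/def2-SVP to B3LYP-D3(BJ)/def2-TZVP//B3LYP-D3(BJ)/def2-SVP raises the barrier, counted from the separated molecules, by 4.9 kcal/mol. Finally, in electronic energy in the gas phase, the change from B3LYP-D3(BJ)/def2-SVP to M06-2X/6-311+G(d,p)//B3LYP-D3(BJ)/def2-SVP raises the barrier, counted from the separated molecules, by 7.1 kcal/mol.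

The medium comes last, with two continuum models for each of two solvents. To begin, the barrier, counted from the separated molecules, rises by 2.4 kcal/mol on the way from the gas phase into a conductor-like polarizable continuum model of acetonitrile, at B3LYP-D3(BJ)/def2-SVP, in electronic energy. With the second model of that solvent, the barrier, counted from the separated molecules, rises by 1.8 kcal/mol on the way from the gas phase into the SMD (solvation model based on density) continuum model of acetonitrile, at B3LYP-D3(BJ)/def2-SVP, in electronic energy. Turning to the other solvent, the barrier, counted from the separated molecules, rises by 1.3 kcal/mol on the way from the gas phase into a conductor-like polarizable continuum model of toluene, at B3LYP-D3(BJ)/def2-SVP, in electronic energy. Again with the second model, the barrier, counted from the separated molecules, rises by 1.2 kcal/mol on the way from the gas phase into the SMD (solvation model based on density) continuum model of toluene, at B3LYP-D3(BJ)/def2-SVP, in electronic energy.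

Where does the step lead? The step has a reaction energy that comes to 0.3 kcal/mol in electronic energy between the minima at the two ends of the path at ωB97M-V/def2-TZVP//B3LYP-D3(BJ)/def2-SVP in the gas phase. The path has a reaction energy that comes to 0.9 kcal/mol in electronic energy between the minima at the two ends of the path at B3LYP-D3(BJ)/def2-SVP in the gas phase.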